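How far have the two new bonds come by the time this step reaches its saddle point? Notes to self, starting from the drawing: `FC(F)(F)[C:8]#[N+:6][S-:7].FC(F)(F)/[N:5]=[CH:4]/c1ccccc1>>FC(F)(F)[C:8]1=[N:6][S:7][N:5](C(F)(F)F)[C@@H:4]1c1ccccc1`. As drawn, from left to right, this step is a 1,3-dipolar cycloaddition of a nitrile sulfide to an imine. This way round is computed here as a rival to the other one; whether partners of these two kinds take it in an experiment is not said here. Partner A is `FC(F)(F)[C:8]#[N+:6][S-:7]`, which bears N6, S7 and C8, and partner B is `FC(F)(F)/[N:5]=[CH:4]/c1ccccc1`, which bears C4 and N5.

Now the atoms. In partner A, C8 carries a trifluoromethyl group and is triply bonded to N6, which has the positive formal charge, and the negative formal charge sits on the terminal S7. In partner B, C4 carries a hydrogen and the phenyl ring and is double-bonded to N5, which carries the second trifluoromethyl group. Two bonds have to form: C8-C4 and S7-N5. In the drawing, C4-N5 drops to a single bond and C8-N6 goes from triple to double. The product holds a five-membered ring.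

What to check at the saddle point: how long are the two new contacts, and what has happened to the old multiple bonds? The bond orders are of Wiberg's kind, in the IAO basis and the charges are IAO charges, at B3LYP-D3(BJ)/def2-SVP. The optimised structure has lengths of 2.08 Å for C8-C4 and 2.54 Å for S7-N5 at the transition state. For the two drawn multiple bonds, the saddle point has C8-N6 with a bond order of 2.04 and C4-N5 with a bond order of 1.47. As for progress, C8-C4 has made 39% of its change in bond order, and S7-N5 has made 29% of its change in bond order. Across the pair, on average the two forming bonds stand at 34% of their change in bond order. The saddle point is early, and along the path the bonds change in one stage.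

Which partner hands over electrons on the way there? Partner A has given up 0.12 e of charge at the transition state, and partner B has taken up 0.12 e of charge at the transition state. On the orbital side, the gap from the HOMO of partner A to the LUMO of partner B at B3LYP-D3(BJ)/def2-SVP, 4.7 eV, is smaller than the gap from the HOMO of partner B to the LUMO of partner A at B3LYP-D3(BJ)/def2-SVP, 5.7 eV.

How high is the climb? What follows is electronic energy at ωB97M-V/def2-TZVP on geometries from B3LYP-D3(BJ)/def2-SVP in the gas phase wherever nothing else is named, with each barrier counted from the complex of the two partners. The step has to clear a 12.9 kcal/mol barrier in electronic energy above the complex of the two partners at ωB97M-V/def2-TZVP//B3LYP-D3(BJ)/def2-SVP in the gas phase.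

What does it cost to bend each partner into its saddle-point shape? In the calculation, the electronic distortion energy of partner A at B3LYP-D3(BJ)/def2-SVP in the gas phase, 18.5 kcal/mol, is larger than that of partner B, 8.0 kcal/mol. The full balance runs like this: the 18.5 kcal/mol of electronic energy to distort partner A, the 8.0 kcal/mol of electronic energy to distort partner B and the electronic interaction energy of -22.0 kcal/mol between them add up to the barrier of 4.5 kcal/mol in electronic energy above the separated molecules at B3LYP-D3(BJ)/def2-SVP in the gas phase.

Where does the step end? The path closes with a -37.9 kcal/mol reaction energy in electronic energy between the minima at the two ends of the path at ωB97M-V/def2-TZVP//B3LYP-D3(BJ)/def2-SVP in the gas phase.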